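`CC[C:1]([CH+]/[CH:9]=[CH:6]/[c:2]1ccccc1)=[CH2:8]`

Start with the groups you can read off this reaction, an ethyl group on C1 and a phenyl group on C6, attached through its ring carbon C2: `CC[C:1]([CH+]/[CH:9]=[CH:6]/[c:2]1ccccc1)=[CH2:8]>>CC[C+:1]1C=[CH:9][C@H:6]([c:2]2ccccc2)[CH2:8]1`. As drawn, from left to right, this step is a 4 pi electrocyclic ring closure of a pentadienyl cation.

What do you have on the left? You have an open chain of five carbons with one formal positive charge. Walk along it from the methylene end. C8 is a terminal methylene, doubly bonded to C1. C1 bears the ethyl group and is joined to a CH carbon with no label, and that carbon bears the formal charge as drawn. Next comes C9, another CH, doubly bonded to C6. C6 is a CH too, and it carries the phenyl group.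

Which atoms have to meet? The two ends of the chain, C8 with its two hydrogens and C6 with its hydrogen and phenyl group. The C8-C6 bond forms. And the two double bonds? C8-C1 drops to a single bond, and C9-C6 drops to a single bond. Does any bond break? None does: every link of the chain stays in place.

What is new on the right? A five-membered carbon ring, closed by C8-C6. C6 is now a stereocentre bearing hydrogen and the phenyl group, and C8 is a ring methylene. The formal charge now stands on C1, beside the ethyl group, and the unlabelled carbon that bore it in the reactant is doubly bonded to C9.

Gas phase, electronic energies, barriers from the reactant at its lowest located minimum; the geometries come from B3LYP-D3(BJ)/def2-SVP. -2.3 kcal/mol: by so much this step's barrier moves from B3LYP/def2-SVP, 18.1 kcal/mol, to B3LYP-D3(BJ)/def2-SVP, 15.8 kcal/mol. Its class, 188 steps computed alike, has a median of -1.3 kcal/mol for that change, with eight of ten from -2.4 kcal/mol to -0.2 kcal/mol: this step lies inside that span. A next step of this class computed alike: its barrier at B3LYP/def2-SVP plus the class's median, give or take 1.1 kcal/mol, is what to expect at B3LYP-D3(BJ)/def2-SVP: it held in eight of ten or more of these steps. This step's own sum, 16.8 kcal/mol, misses its barrier at B3LYP-D3(BJ)/def2-SVP by 1.0 kcal/mol: within the allowance; with nothing added the two barriers lie 2.3 kcal/mol apart; this step is one of the 188 steps counted.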